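`O=[S:8]1(=O)[CH2:6][CH:1]=[C:2](C2CC2)[CH2:7]1`

A cyclopropyl group sits on C2 in `O=[S:8]1(=O)[CH2:6][CH:1]=[C:2](C2CC2)[CH2:7]1>>O=[S:8]=O.C1CC1[C:2]([CH:1]=[CH2:6])=[CH2:7]`. That group is joined to C2 through one carbon of its three-membered ring, and none of its own bonds appears among those that change. The reactant `O=[S:8]1(=O)[CH2:6][CH:1]=[C:2](C2CC2)[CH2:7]1` is a five-membered ring of four carbon atoms and one sulfur atom, and the ring runs S8, C6, C1, C2, C7 and back to S8. S8 carries two doubly bonded oxygen atoms and is bonded to C6 and C7. Both of these carbons are methylene carbons, each with two hydrogens. The one carbon-carbon double bond of the ring joins C1 and C2. C1 carries one hydrogen, and C2 carries the cyclopropyl group in place of a hydrogen. The two carbons on sulfur therefore differ as drawn: C7 is attached to the substituted C2, whereas C6 is attached to C1, which bears hydrogen. No formal charge appears on any of the species. The step drawn here, read from left to right, is a cheletropic loss of sulfur dioxide from a 3-sulfolene to a diene. Two bonds break, C6-S8 and C7-S8, both in the same step as drawn, and no bond forms between atoms that were unbonded in the reactant. S8 departs with its two oxygen atoms as sulfur dioxide, `O=[S:8]=O`. Within the carbon chain, C6-C1 rises to a double bond, C2-C7 rises to a double bond, and C1-C2 drops to a single bond. What remains of the ring is an open chain of four carbons in the order C6, C1, C2, C7. This chain is the diene `C1CC1[C:2]([CH:1]=[CH2:6])=[CH2:7]`. In the diene, C6 and C7 are the two methylene ends, each still with its two hydrogens, while C1 and C2 are the two inner carbons. C1 keeps its hydrogen, and C2 keeps the cyclopropyl group, which thus stands on an inner carbon of the diene. How far a bond has come means the share that it has made of its change in Wiberg bond order between the path's two ends; energies are electronic, at B3LYP-D3(BJ)/def2-SVP, in the gas phase, counted from the minimum at the reactant end of the path. The barrier comes to 18.9 kcal/mol, the reaction energy to +2.0 kcal/mol. At the saddle point C6-S8 measures 2.46 Å (bond order 0.28) and C7-S8 measures 2.17 Å (bond order 0.43). 54%: so far, on the mean, the two breaking bonds have come at the saddle point; over 408 steps of the class, computed alike, the median is 54%, and the middle eight tenths run from 50% to 58%: this step lies inside that span. Of these steps the half with a reaction energy of +1.1 kcal/mol or under has its saddle points at a median of 54%, the other half at 55%: within a point of each other: in this class the two halves do not part; this step is of the half with the higher reaction energies. The 87 classes computed alike, cut in three by their median reaction energies: in the most downhill third (-107.9 kcal/mol to -31.5 kcal/mol) the classes' saddle points lie at a median of 27%, in the middle third at 39%, in the third at the uphill end (-9.5 kcal/mol to +39.7 kcal/mol) at 51%; this step's class, at +1.1 kcal/mol, is of the last third; for related steps textbooks know this direction, the more downhill the earlier the saddle point, as the Hammond postulate. A next step of this step's class has 4 points to allow for around the class's median: eight of ten or more of its steps keep within that. On the same geometries the more reliable ωB97M-V/def2-TZVP gives this step a barrier of 34.4 kcal/mol. For steps of this kind ωB97M-V/def2-TZVP puts the reaction energy about 13 kcal/mol higher than B3LYP-D3(BJ)/def2-SVP does, which would make it about +15 kcal/mol for this step. At ωB97M-V/def2-TZVP the median reaction energy for this step's class would be about +14 kcal/mol in place of +1.1 kcal/mol.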